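You asked: if the trifluoromethyl group on the alkyne's side chain gives way to a methoxycarbonyloxy group, what happens to the barrier of this cycloaddition?

Let us begin with what the drawing gives us: `C/[N+:10]([CH2-:4])=[CH:8]/[C:3](C)=[O:1].FC(F)(F)C[C:7]#[CH:9]>>C[N:10]1[CH2:4][C:7](CC(F)(F)F)=[CH:9][C@@H:8]1[C:3](C)=[O:1]`. The first partner is `C/[N+:10]([CH2-:4])=[CH:8]/[C:3](C)=[O:1]`. Its nitrogen N10 carries a methyl group and is bonded to both ends, C4 and C8. C4 is a methylene end, while C8 bears the acetyl group. The second partner, `FC(F)(F)C[C:7]#[CH:9]`, is a terminal alkyne: C9 carries a hydrogen and C7 carries the side chain. The new bonds are C8-C9 and C4-C7. The product is a five-membered ring holding one nitrogen.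

Now the one change. The other member has `[CH:9]#[C:7]COC(=O)OC` as its alkyne. The first partner stays as it is, and the group on the methylene beside C7 is what differs. That group sits on no reacting atom; it is attached one carbon away from C7.

From the structures alone, a forecaster would look at how electron-poor each alkyne should be. The forecaster reasoned that three fluorines would pull electron density through the methylene more strongly than the carbonate oxygen. It mistakenly thought the oxygen's lone pairs would push some density back, though the saturated methylene keeps them out of conjugation with the alkyne. It expected the trifluoromethyl member to present the more electron-poor alkyne and to have the lower barrier. It also reasoned that the methylene would damp the gap between the two.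

Now the energies. Unless something else is named, barriers are counted from the separated molecules and given in electronic energy, in the gas phase, at ωB97M-V/def2-TZVP//B3LYP-D3(BJ)/def2-SVP. The blind forecast that the trifluoromethyl member would have the lower barrier does not hold: the barrier in electronic energy above the separated molecules at ωB97M-V/def2-TZVP//B3LYP-D3(BJ)/def2-SVP in the gas phase for the methoxycarbonyloxy member, 2.9 kcal/mol, is lower than that for the trifluoromethyl member, 5.3 kcal/mol. Put as a step from one member to the other, the barrier in electronic energy above the separated molecules at ωB97M-V/def2-TZVP//B3LYP-D3(BJ)/def2-SVP in the gas phase of the methoxycarbonyloxy member lies 2.4 kcal/mol below that of the trifluoromethyl member. On the gap itself, the blind forecast of 1.2 kcal/mol for the gap by which the trifluoromethyl member would lie below the other, both barriers taken in electronic energy above the separated molecules at ωB97M-V/def2-TZVP//B3LYP-D3(BJ)/def2-SVP in the gas phase, came out 3.6 kcal/mol too large. For comparison, the barrier in electronic energy above the separated molecules at B3LYP-D3(BJ)/def2-SVP in the gas phase for the trifluoromethyl member, 1.5 kcal/mol, is higher than that for the methoxycarbonyloxy member, -1.2 kcal/mol.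

What do the two transition states look like? The bond orders are of Wiberg's kind, in the IAO basis, at B3LYP-D3(BJ)/def2-SVP. The transition state is early in both members. The varied group hangs beside C7, and the next bond to ask about is C4-C7. C4-C7 at the transition state of the methoxycarbonyloxy member, 2.42 Å, is longer than that bond at the transition state of the trifluoromethyl member, 2.32 Å. Then comes C8-C9, at the terminal carbon of the alkyne. C8-C9 at the transition state of the trifluoromethyl member, 2.48 Å, is longer than that bond at the transition state of the methoxycarbonyloxy member, 2.40 Å.

Inside each member, the two forming bonds can be set side by side. C4-C7 at the transition state of the trifluoromethyl member, 2.32 Å, is shorter than C8-C9, 2.48 Å. C8-C9 at the transition state of the methoxycarbonyloxy member, 2.40 Å, and C4-C7, 2.42 Å, are about the same, and C4-C7 and C8-C9 are about equally far along at the transition state of the methoxycarbonyloxy member. The two members are about the same in the share of its change in bond order that C8-C9 has made and the share of its change in bond order that C4-C7 has made, all at the transition state.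

At the end of the step stands the ring. The reaction energy in electronic energy between the separate, relaxed molecules of the two sides at ωB97M-V/def2-TZVP//B3LYP-D3(BJ)/def2-SVP in the gas phase for the trifluoromethyl member, -72.8 kcal/mol, is higher than that for the methoxycarbonyloxy member, -74.0 kcal/mol.

Does the C4-C7 distance go along with the barrier here?

In this pair the lower barrier in electronic energy above the separated molecules at ωB97M-V/def2-TZVP//B3LYP-D3(BJ)/def2-SVP in the gas phase goes with the longer C4-C7 distance at the transition state.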